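Here on the board is what we have to make and break: `CC(C)(C)[S@@:4](=O)[O:3][CH2:6][C:2](F)=[CH2:9]>>CC(C)(C)[S:4](=O)([CH2:9][C:2](F)=[CH2:6])=[O:3]`. The new bond C9-S4 has to form, and C6-O3 has to break. Let us read the reactant atom by atom. O3 links S4 to C6, C6 is joined to C2, C2 carries the fluorine, and C2 is doubly bonded to C9. In the product S4 holds C9 directly, and it keeps its tert-butyl group and its other oxygen. Along the way C2-C6 rises to a double bond, C9-C2 drops to a single bond, and O3-S4 rises to a double bond. The step drawn here, read from left to right, is a [2,3] rearrangement of an allyl sulfinate to an allyl sulfone. At the saddle point the reacting atoms S4, O3, C6, C2 and C9 form a ring of five atoms.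

The saddle point and the minima on both sides come from an optimisation at B3LYP-D3(BJ)/def2-SVP, and every other level we write down is a single point on those geometries. So what do we want to know? How high does the saddle point stand over the reactant, where does the product lie, and how far do those numbers differ from level to level?

Unless something else is named, barriers are counted from the reactant at its lowest located minimum and given in electronic energy, in the gas phase, at B3LYP-D3(BJ)/def2-SVP. For this step the calculation gives a 35.3 kcal/mol barrier at B3LYP-D3(BJ)/def2-SVP in the gas phase, in electronic energy, above the reactant at its lowest located minimum. Beside it we write a 1.9 kcal/mol reaction energy at B3LYP-D3(BJ)/def2-SVP in the gas phase, in electronic energy, between the reactant and the product, each at its lowest located minimum.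

Now we take the dispersion term away. That leaves a 37.6 kcal/mol barrier at B3LYP/def2-SVP//B3LYP-D3(BJ)/def2-SVP in the gas phase, in electronic energy, above the reactant at its lowest located minimum. At B3LYP-D3(BJ)/def2-SVP, in electronic energy, the D3(BJ) dispersion term lowers the barrier, counted from the reactant at its lowest located minimum, by 2.3 kcal/mol. In the next column we put a 5.2 kcal/mol reaction energy at B3LYP/def2-SVP//B3LYP-D3(BJ)/def2-SVP in the gas phase, in electronic energy, between the reactant and the product, each at its lowest located minimum.

Next comes a change of basis set. This single point returns a 35.7 kcal/mol barrier at B3LYP/6-31G(d)//B3LYP-D3(BJ)/def2-SVP in the gas phase, in electronic energy, above the reactant at its lowest located minimum. Under it goes a 1.3 kcal/mol reaction energy at B3LYP/6-31G(d)//B3LYP-D3(BJ)/def2-SVP in the gas phase, in electronic energy, between the reactant and the product, each at its lowest located minimum. In electronic energy in the gas phase, the change from B3LYP-D3(BJ)/def2-SVP to B3LYP/6-31G(d)//B3LYP-D3(BJ)/def2-SVP moves the barrier, counted from the reactant at its lowest located minimum, by 0.4 kcal/mol: the two values count as about the same.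

Two further levels remain for the board, each with a functional of its own. The calculation arrives at a 39.0 kcal/mol barrier at M06-2X/def2-TZVP//B3LYP-D3(BJ)/def2-SVP in the gas phase, in electronic energy, above the reactant at its lowest located minimum. With it we note a -9.0 kcal/mol reaction energy at M06-2X/def2-TZVP//B3LYP-D3(BJ)/def2-SVP in the gas phase, in electronic energy, between the reactant and the product, each at its lowest located minimum. In electronic energy in the gas phase, the change from B3LYP-D3(BJ)/def2-SVP to M06-2X/def2-TZVP//B3LYP-D3(BJ)/def2-SVP raises the barrier, counted from the reactant at its lowest located minimum, by 3.7 kcal/mol.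

The last column holds a 37.8 kcal/mol barrier at ωB97M-V/def2-TZVP//B3LYP-D3(BJ)/def2-SVP in the gas phase, in electronic energy, above the reactant at its lowest located minimum. Its partner is a -10.7 kcal/mol reaction energy at ωB97M-V/def2-TZVP//B3LYP-D3(BJ)/def2-SVP in the gas phase, in electronic energy, between the reactant and the product, each at its lowest located minimum. In electronic energy in the gas phase, the change from B3LYP-D3(BJ)/def2-SVP to ωB97M-V/def2-TZVP//B3LYP-D3(BJ)/def2-SVP raises the barrier, counted from the reactant at its lowest located minimum, by 2.5 kcal/mol.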